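The bonds to be made and broken can be read off the drawn reaction `COc1ccc([C@@H:3](C)[c:9]2[n:7][o:5][c:2](=O)[o:8]2)cc1>>COc1ccc([C@@H:3](C)[N:7]=[C:9]=[O:8])cc1.O=[C:2]=[O:5]`: C3-N7 forms, while C3-C9, N7-O5 and C2-O8 break. As drawn, from left to right, this step is a loss of carbon dioxide from a dioxazolone to an isocyanate (the Lossen type). The reactant `COc1ccc([C@@H:3](C)[c:9]2[n:7][o:5][c:2](=O)[o:8]2)cc1` has a five-membered ring, and the ring carbon bearing the side chain is attached to a carbon with a methyl group, a hydrogen and a methoxyphenyl group. C3 moves from C9 to N7, and the atoms C2 and O5 leave as `O=[C:2]=[O:5]`, with the isocyanate `COc1ccc([C@@H:3](C)[N:7]=[C:9]=[O:8])cc1` remaining. C9-O8 rises to a double bond, and O5-C2 likewise rises to a double bond.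

All of this passes through one saddle point. How high is its barrier? Does one number describe it, or does the number move with the kind of energy, with the level of theory and with the medium?

Energies are given in electronic energy at ωB97M-V/def2-TZVP//B3LYP-D3(BJ)/def2-SVP in the gas phase, unless something else is named, and a barrier is counted from the reactant at its lowest located minimum. For this step, the calculation gives a barrier in electronic energy above the reactant at its lowest located minimum at ωB97M-V/def2-TZVP//B3LYP-D3(BJ)/def2-SVP in the gas phase that comes to 41.1 kcal/mol. Zero-point energy enters next, with a barrier in electronic energy with zero-point energy above the reactant at its lowest located minimum at ωB97M-V/def2-TZVP//B3LYP-D3(BJ)/def2-SVP in the gas phase that comes to 38.0 kcal/mol. Next in line stands a barrier in enthalpy above the reactant at its lowest located minimum at ωB97M-V/def2-TZVP//B3LYP-D3(BJ)/def2-SVP in the gas phase that comes to 38.7 kcal/mol. The free energy of activation is the difference in Gibbs free energy between the saddle point and the reactant, at a given temperature and standard state. The harmonic treatment gives a barrier in free energy (harmonic, 1 atm) above the reactant at its lowest located minimum at ωB97M-V/def2-TZVP//B3LYP-D3(BJ)/def2-SVP in the gas phase that comes to 37.3 kcal/mol. The treatment of low modes brings a barrier in free energy (low modes after Grimme, 1 atm) above the reactant at its lowest located minimum at ωB97M-V/def2-TZVP//B3LYP-D3(BJ)/def2-SVP in the gas phase that comes to 37.3 kcal/mol. The other standard state brings a barrier in free energy (harmonic, 1 M) above the reactant at its lowest located minimum at ωB97M-V/def2-TZVP//B3LYP-D3(BJ)/def2-SVP in the gas phase that comes to 37.3 kcal/mol, and with both changes comes a barrier in free energy (low modes after Grimme, 1 M) above the reactant at its lowest located minimum at ωB97M-V/def2-TZVP//B3LYP-D3(BJ)/def2-SVP in the gas phase that comes to 37.3 kcal/mol.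

The same geometries also carry other levels. Keeping the structures of the saddle point and of the minima on both sides as B3LYP-D3(BJ)/def2-SVP gave them, the barrier in electronic energy above the reactant at its lowest located minimum in the gas phase is 35.9 kcal/mol at B3LYP-D3(BJ)/def2-SVP, 32.6 kcal/mol at B3LYP-D3(BJ)/def2-TZVP, 47.2 kcal/mol at M06-2X/6-31G(d), 44.5 kcal/mol at ωB97X-D/def2-SVP and 41.1 kcal/mol at ωB97M-V/def2-TZVP. Set beside the geometry's own level, going from B3LYP-D3(BJ)/def2-SVP to B3LYP-D3(BJ)/def2-TZVP//B3LYP-D3(BJ)/def2-SVP, in electronic energy in the gas phase, lowers the barrier, counted from the reactant at its lowest located minimum, by 3.3 kcal/mol. Likewise, going from B3LYP-D3(BJ)/def2-SVP to M06-2X/6-31G(d)//B3LYP-D3(BJ)/def2-SVP, in electronic energy in the gas phase, raises the barrier, counted from the reactant at its lowest located minimum, by 11.3 kcal/mol. In the same comparison, going from B3LYP-D3(BJ)/def2-SVP to ωB97X-D/def2-SVP//B3LYP-D3(BJ)/def2-SVP, in electronic energy in the gas phase, raises the barrier, counted from the reactant at its lowest located minimum, by 8.5 kcal/mol.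

Going from the gas phase to a conductor-like polarizable continuum model of acetonitrile at B3LYP-D3(BJ)/def2-SVP, in electronic energy, moves the barrier, counted from the reactant at its lowest located minimum, by 0.8 kcal/mol, which counts as about the same. Going from the gas phase to a conductor-like polarizable continuum model of toluene at B3LYP-D3(BJ)/def2-SVP, in electronic energy, moves the barrier, counted from the reactant at its lowest located minimum, by 0.5 kcal/mol, which counts as about the same. Going from the gas phase to the SMD (solvation model based on density) continuum model of toluene at B3LYP-D3(BJ)/def2-SVP, in electronic energy, moves the barrier, counted from the reactant at its lowest located minimum, by 0.7 kcal/mol, which counts as about the same.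

The step has a -46.0 kcal/mol reaction energy in electronic energy between the minima at the two ends of the path at B3LYP-D3(BJ)/def2-SVP in the gas phase. The path shows a -41.6 kcal/mol reaction energy in electronic energy between the minima at the two ends of the path at ωB97M-V/def2-TZVP//B3LYP-D3(BJ)/def2-SVP in the gas phase.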